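`C[c:3]1[cH:4][cH:5]c(=O)o[cH:2]1.FC(F)(F)[C:8]#[CH:9]`

A methyl group sits on C3 of `C[c:3]1[cH:4][cH:5]c(=O)o[cH:2]1`, the ring oxygen on C2, and the carbonyl carbon of the ester group next to C5. In `FC(F)(F)[C:8]#[CH:9]`, the trifluoromethyl group sits on C8 and a hydrogen on C9. The ring of the first structure has six members. The step as drawn is `C[c:3]1[cH:4][cH:5]c(=O)o[cH:2]1.FC(F)(F)[C:8]#[CH:9]>>C[C:3]1=[CH:4][C@@H:5]2C(=O)O[C@H:2]1[CH:9]=[C:8]2C(F)(F)F`. The step drawn here, read from left to right, is a Diels-Alder reaction of a 2-pyrone with an alkyne.

Two bonds form, C5-C8 and C2-C9. C8-C9 goes from a triple to a double bond, C4-C3 rises to a double bond, and C5-C4 and C3-C2 each drop to a single bond. The ester group then bridges C5 and C2 in the bicyclic lactone.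

The forecaster reasoned, mistakenly, that the ring oxygen would raise the electron density at C2 and that the carbonyl would draw density away from C5; in fact these groups make C5 the nucleophilic end of the diene and C2 the electrophilic end. It reasoned that the trifluoromethyl group would make C9 the more electrophilic end of the alkyne. From its mistaken view of the pyrone, the forecaster concluded that the natural pairing would be C2 with C9 and that C2-C9 would run ahead of C5-C8. The forecaster expected both bonds to form in one stage through a single saddle point with no intermediate. The forecaster reasoned that the ring would give up delocalization and that the alkyne would be a reluctant partner, with the supposed polarization match moderating the cost. The transition state should be central, roughly midway between reactants and product.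

The level is B3LYP-D3(BJ)/def2-SVP in the gas phase and the energies are given in electronic energy, unless something else is named; a barrier is counted from the complex of the two partners. Charges are IAO charges and bond orders are Wiberg bond orders in the IAO basis. Where does the transition state lie? The transition state lies at 40% of the stretch of the path in which the bonds change. The atoms to follow are C5, C8, C2 and C9: 40% into the stretch of the path in which the bonds change, the electronic energy at B3LYP-D3(BJ)/def2-SVP in the gas phase stands at 24.1 kcal/mol above the complex of the two partners; C5-C8 is 2.29 Å long (bond order 0.28), C2-C9 is 2.22 Å long (0.33). The blind forecast that the transition state would be central does not hold: the two forming bonds have made 31% of their change in bond order at the transition state, on average: by that measure (under 40% early, over 60% late) it is early; where it lies on the way, in per cent of the stretch, is another measure.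

The height of this saddle point comes out as a barrier of 26.2 kcal/mol in electronic energy above the complex of the two partners at ωB97M-V/def2-TZVP//B3LYP-D3(BJ)/def2-SVP in the gas phase. Beside it stands a barrier of 24.1 kcal/mol in electronic energy above the complex of the two partners at B3LYP-D3(BJ)/def2-SVP in the gas phase. The blind forecast of 24.0 kcal/mol for the barrier in electronic energy above the complex of the two partners at B3LYP-D3(BJ)/def2-SVP in the gas phase came out 0.1 kcal/mol too low, which counts as a hit.

Do C2-C9 and C5-C8 change together or one after the other? C2-C9 reaches half of its change at 51% of the stretch of the path in which the bonds change, and C5-C8 reaches half of its change at 55% of that stretch. The blind forecast that C2-C9 would change before C5-C8 along the path stays open: the calculation does not settle it. As for the shape of the path, the forecast that the path would run in one stage holds: along the path the bonds change in one stage.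

Next in view are C5-C8 and C2-C9: 97% into the stretch of the path in which the bonds change, the electronic energy at B3LYP-D3(BJ)/def2-SVP in the gas phase stands at 21.2 kcal/mol below the complex of the two partners; C5-C8 is 1.66 Å long (bond order 0.90), C2-C9 is 1.60 Å long (0.95). The point at 97% of that stretch is not the path's end: its energy stands 16.0 kcal/mol above the minimum at the product end of the path. The calculation gives a reaction energy in electronic energy between the minima at the two ends of the path at B3LYP-D3(BJ)/def2-SVP in the gas phase that comes to -37.2 kcal/mol.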